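What barrier does the step `[N-:7]=[N+:9]=[O:2].C[C:5](C1CC1)=[CH2:3]>>C[C@@:5]1(C2CC2)[N:7]=[N:9][O:2][CH2:3]1` have at each level of theory, once its structures have been optimised at a single level?

Two new bonds have to be made: O2-C3 forms and N7-C5 forms. No bond breaks outright as drawn; instead, C3-C5 drops to a single bond, and O2-N9 drops to a single bond. O2 and N7 are the two ends of the three-atom chain, with N9 between them. C3 is the methylene end of the alkene, and C5 carries the methyl group and the cyclopropyl group. The product ring as drawn has five members: C5, N7, N9, O2 and C3. As drawn, from left to right, this step is a 1,3-dipolar cycloaddition of nitrous oxide to an alkene.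

At the saddle point the reacting atoms form a ring of five atoms. The saddle point and the minima on both sides were optimised at B3LYP-D3(BJ)/def2-SVP in the gas phase, and every other level here is a single point on those structures. How high does the saddle point stand above the separated molecules? What does each of the other levels give for it? What reaction energy belongs to each level? How far does each barrier lie from the one at the level of the optimisation?

Unless the sentence names something else, read every energy as electronic energy at B3LYP-D3(BJ)/def2-SVP in the gas phase and every barrier as measured from the separated molecules. The starting value for the step is a barrier that comes to 24.7 kcal/mol above the separated molecules, in electronic energy at B3LYP-D3(BJ)/def2-SVP in the gas phase. The first single point keeps the functional of the optimisation, takes another basis set and yields a barrier that comes to 22.5 kcal/mol above the separated molecules, in electronic energy at B3LYP-D3(BJ)/6-31G(d)//B3LYP-D3(BJ)/def2-SVP in the gas phase. The second keeps the basis set of the optimisation, takes another functional and yields a barrier that comes to 25.3 kcal/mol above the separated molecules, in electronic energy at PBE0-D3(BJ)/def2-SVP//B3LYP-D3(BJ)/def2-SVP in the gas phase. A third functional enters with two basis sets, and the first of the pair gives a barrier that comes to 27.5 kcal/mol above the separated molecules, in electronic energy at M06-2X/6-31G(d)//B3LYP-D3(BJ)/def2-SVP in the gas phase. Its partner gives a barrier that comes to 32.8 kcal/mol above the separated molecules, in electronic energy at M06-2X/def2-TZVP//B3LYP-D3(BJ)/def2-SVP in the gas phase. The remaining level brings a fourth functional and a further basis set, and there the calculation has a barrier that comes to 29.6 kcal/mol above the separated molecules, in electronic energy at ωB97X-D/6-311+G(d,p)//B3LYP-D3(BJ)/def2-SVP in the gas phase.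

Now the two ends of the step, in the same order of levels. The starting value here is a reaction energy of -8.2 kcal/mol between the separate, relaxed molecules of the two sides, in electronic energy at B3LYP-D3(BJ)/def2-SVP in the gas phase. Next comes a reaction energy of -12.5 kcal/mol between the separate, relaxed molecules of the two sides, in electronic energy at B3LYP-D3(BJ)/6-31G(d)//B3LYP-D3(BJ)/def2-SVP in the gas phase. The following level has a reaction energy of -13.0 kcal/mol between the separate, relaxed molecules of the two sides, in electronic energy at PBE0-D3(BJ)/def2-SVP//B3LYP-D3(BJ)/def2-SVP in the gas phase. The pair that shares the third functional has a reaction energy of -18.5 kcal/mol between the separate, relaxed molecules of the two sides, in electronic energy at M06-2X/6-31G(d)//B3LYP-D3(BJ)/def2-SVP in the gas phase. Its second member has a reaction energy of -10.7 kcal/mol between the separate, relaxed molecules of the two sides, in electronic energy at M06-2X/def2-TZVP//B3LYP-D3(BJ)/def2-SVP in the gas phase. The remaining level closes the series with a reaction energy of -11.4 kcal/mol between the separate, relaxed molecules of the two sides, in electronic energy at ωB97X-D/6-311+G(d,p)//B3LYP-D3(BJ)/def2-SVP in the gas phase.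

That leaves the distance of each barrier from the level of the optimisation. With B3LYP-D3(BJ)/def2-SVP as the reference, B3LYP-D3(BJ)/6-31G(d)//B3LYP-D3(BJ)/def2-SVP gives a barrier, counted from the separated molecules, that is 2.2 kcal/mol lower, in electronic energy in the gas phase. Turning to the second single point, with B3LYP-D3(BJ)/def2-SVP as the reference, PBE0-D3(BJ)/def2-SVP//B3LYP-D3(BJ)/def2-SVP moves the barrier, counted from the separated molecules, by no more than 0.6 kcal/mol, in electronic energy in the gas phase: the two values count as about the same. For the first of the pair, with B3LYP-D3(BJ)/def2-SVP as the reference, M06-2X/6-31G(d)//B3LYP-D3(BJ)/def2-SVP gives a barrier, counted from the separated molecules, that is 2.8 kcal/mol higher, in electronic energy in the gas phase. For its partner, with B3LYP-D3(BJ)/def2-SVP as the reference, M06-2X/def2-TZVP//B3LYP-D3(BJ)/def2-SVP gives a barrier, counted from the separated molecules, that is 8.1 kcal/mol higher, in electronic energy in the gas phase. Finally, with B3LYP-D3(BJ)/def2-SVP as the reference, ωB97X-D/6-311+G(d,p)//B3LYP-D3(BJ)/def2-SVP gives a barrier, counted from the separated molecules, that is 4.9 kcal/mol higher, in electronic energy in the gas phase.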